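The question is which bonds change when the two molecules below combine, how high the barrier on the way to the product is, and where the transition state lies on the path.

The reaction as drawn is `COC/[CH:7]=[N+:2]1\CCC(=O)[N-:6]1.C[N:5]=[CH2:4]>>COC[C@H:7]1[N:2]2CCC(=O)[N:6]2[CH2:4][N:5]1C`. As drawn, from left to right, this step is a 1,3-dipolar cycloaddition of an azomethine imine to an imine.

At the reactant end every bond is as drawn on the left. The molecule `COC/[CH:7]=[N+:2]1\CCC(=O)[N-:6]1` carries a five-membered ring that holds two neighbouring nitrogen atoms and a carbonyl group. N2 bears the formal positive charge and N6 the formal negative charge, and N6 is bonded to the carbonyl carbon. Outside the ring, N2 is double-bonded to C7, and C7 holds the methoxymethyl group. The three atoms C7, N2 and N6 make up the dipole, with N2 as its middle atom. The other molecule, `[CH2:4]=[N:5]C`, has a double bond between C4, a methylene carbon, and N5, and N5 carries a methyl group.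

Reading across the arrow, two bonds form: C7-N5 and N6-C4. C7-N2 drops to a single bond, and N5-C4 drops to a single bond. The formal charges on N2 and N6 are gone on the right. The product `COC[C@@H:7]1[N:5](C)[CH2:4][N:6]2C(=O)CC[N:2]12` has a second five-membered ring, which shares the nitrogen-nitrogen bond with the ring of the starting molecule. The calculated transition state is endo: the methyl group on N5 points to the side of N2.

Throughout, the level is B3LYP-D3(BJ)/def2-SVP in the gas phase, the energies are given in electronic energy and a barrier is counted from the complex of the two partners, unless something else is named. By bond order is meant the Wiberg bond order in the IAO basis, by charge the IAO charge. The path has a single stage.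

Where on that path does the transition state lie? 50% of the stretch of the path in which the bonds change lies before the transition state. At that saddle point, the atoms to look at are C7 and N5, and N6 and C4. 50% into the stretch of the path in which the bonds change, the electronic energy at B3LYP-D3(BJ)/def2-SVP in the gas phase stands at 11.1 kcal/mol above the complex of the two partners; C7-N5 is 1.96 Å long (bond order 0.45), N6-C4 is 2.16 Å long (0.34).

How far have the two forming bonds come there? The two forming bonds have made 39% of their change in bond order at the transition state, on average: by that measure (under 40% early, over 60% late) it is early; where it lies on the way, in per cent of the stretch, is another measure.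

How high is the barrier? The climb comes out as a barrier of 11.1 kcal/mol in electronic energy above the complex of the two partners at B3LYP-D3(BJ)/def2-SVP in the gas phase. Beside it stands a barrier of 12.9 kcal/mol in electronic energy above the complex of the two partners at ωB97M-V/def2-TZVP//B3LYP-D3(BJ)/def2-SVP in the gas phase.

Toward the product side, C7-N5 and N6-C4 are the bonds to read again. 99% into the stretch of the path in which the bonds change, the electronic energy at B3LYP-D3(BJ)/def2-SVP in the gas phase stands at 14.1 kcal/mol below the complex of the two partners; C7-N5 is 1.49 Å long (bond order 0.96), N6-C4 is 1.56 Å long (0.89). The point at 99% of that stretch is not the path's end: its energy stands 8.6 kcal/mol above the minimum at the product end of the path. The calculation gives a reaction energy of -22.7 kcal/mol in electronic energy between the minima at the two ends of the path at B3LYP-D3(BJ)/def2-SVP in the gas phase.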